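At the reactant end of the path stand two molecules, the azide `[N-]=[N+]=Nc1ccccc1Cl` and the alkene `C/C=C/C=O`, and every bond in them is as drawn. The step that joins them is `Clc1ccccc1[N:3]=[N+:5]=[N-:7].C/[CH:1]=[CH:9]/C=O>>C[C@H:1]1[N:7]=[N:5][N:3](c2ccccc2Cl)[C@@H:9]1C=O`. As drawn, from left to right, this step is a 1,3-dipolar cycloaddition of an azide to an alkene. In the azide, a chain of three nitrogen atoms hangs on a benzene ring that carries a chlorine atom next to the point of attachment. N3 is the nitrogen bonded to that ring, N5 is the central nitrogen with a formal positive charge, and N7 is the terminal nitrogen with a formal negative charge. In the alkene, C1 bears the methyl group, C9 bears the aldehyde group, and each of the two carries one hydrogen atom. The double bond C9-C1 joins them. Across the two molecules, N3 meets C9 and N7 meets C1. N3-C9 forms. N7-C1 forms. C9-C1 drops to a single bond. N3-N5 drops to a single bond as well. The product `C[C@H:1]1[N:7]=[N:5][N:3](c2ccccc2Cl)[C@@H:9]1C=O` has a five-membered ring of three nitrogen atoms and two carbon atoms. In it N3 carries the chlorinated benzene ring, C1 the methyl group and C9 the aldehyde group. The carbon-oxygen double bond of the aldehyde group is drawn alike on both sides.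

In what follows, unless the sentence names something else, read every energy as electronic energy at B3LYP-D3(BJ)/def2-SVP in the gas phase and every barrier as measured from the complex of the two partners. Here the bond orders are of Wiberg's kind, in the IAO basis and the charges are IAO charges. For the pairs N3 with C9 and N7 with C1, the point at 1% of the stretch of the path in which the bonds change has an electronic energy at B3LYP-D3(BJ)/def2-SVP in the gas phase of 10.1 kcal/mol above the complex of the two partners, with 2.57 Å for N3-C9 (bond order 0.04), 2.55 Å for N7-C1 (0.06).

How high is the transition state? The calculation finds a barrier of 21.5 kcal/mol above the complex of the two partners, in electronic energy at B3LYP-D3(BJ)/def2-SVP in the gas phase. Beside it stands a barrier of 24.2 kcal/mol above the complex of the two partners, in electronic energy at ωB97M-V/def2-TZVP//B3LYP-D3(BJ)/def2-SVP in the gas phase. Where does the transition state lie? The transition state comes at 47% of the stretch of the path in which the bonds change. How far have the two forming bonds changed in bond order there? At the transition state the two forming bonds stand, on average, at 39% of their change in bond order; under 40% counts as early and over 60% as late, so it is early; the per cent of the stretch measures something else, the place on the way. Along the path the bonds change in one stage. At the transition state the reacting atoms form a ring of five atoms, and the carbonyl group on C9 is s-trans, with its oxygen on the side of its bond to C9 away from the double bond C9-C1.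

For N3-C9 and N7-C1 once more, the point at 97% of the stretch of the path in which the bonds change has an electronic energy at B3LYP-D3(BJ)/def2-SVP in the gas phase of 2.6 kcal/mol below the complex of the two partners, with 1.60 Å for N3-C9 (bond order 0.86), 1.51 Å for N7-C1 (0.95). From the point at 97% of that stretch the energy has 8.7 kcal/mol yet to fall to the minimum at the product end of the path. The step has a reaction energy that comes to -11.3 kcal/mol between the minima at the two ends of the path, in electronic energy at B3LYP-D3(BJ)/def2-SVP in the gas phase. B3LYP-D3(BJ)/def2-SVP puts this step's reaction energy too high: on the same geometries ωB97M-V/def2-TZVP gives -20.1 kcal/mol.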